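A: The forecaster could see the structures and which bonds change, and it could see no calculated number at all. The step as drawn: `[Cl:3][c:2]1ccc2c(ccc(c2)C#Cc2c(cccc2F)F)n1.C[S-:4]>>c1(cccc(c1C#Cc1cc2c(n[c:2]([S:4]C)cc2)cc1)F)F.[Cl-:3]`

B: What can be read off that drawing?

A: C2 is bonded to the ring nitrogen and bears Cl3. The other partner is the methanethiolate, with the formal negative charge on S4. The alkyne on the far ring carries a difluorophenyl ring. C2-S4 forms and C2-Cl3 breaks. What happens here is an attack of an anion at a halogen-bearing aromatic carbon.

B: What did the forecaster make of the barrier?

A: The forecaster reasoned that the paired partners would be well stabilized before any attack. It reasoned that charge would have to move from a concentrated sulfur anion into the ring. It expected the nitrogen ring to pay a cost as well. The forecaster mistakenly judged that a thiolate would be a modest nucleophile because polarizable sulfur should hold its charge well, when in fact polarizability helps make thiolates strong nucleophiles. It expected the activated ring to compensate for that supposed weakness. The forecaster concluded on one figure for the barrier from these arguments.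

B: And the two bonds at C2?

A: The forecaster reasoned that a step roughly thermoneutral to mildly exothermic should have a fairly central transition state. It pictured both bonds to C2 changing there. The forecaster expected C2-Cl3 to stretch and C2-S4 to stay longer than in the product.

B: Now the calculation. What stands behind its numbers?

A: The neural network potential OrbMol v2 produced both energies and geometries. Gas-phase free energy (low modes after Grimme, at 298 K and 1 atm) is meant, counted from the two partners' complex.

B: How high is the climb?

A: The substitution has a 10.5 kcal/mol barrier. The blind guess of 14.0 kcal/mol for the barrier turned out 3.5 kcal/mol too high. The barrier counts from one arrangement and conformer of the partners, and a lower one is not ruled out.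

B: What does the saddle point look like?

A: Bond orders (Wiberg) and charges stem from GFN2-xTB. The saddle point carries a C2-S4 bond order of 0.24 in the transition state and a C2-Cl3 bond order of 0.92.

B: And the distances, sulfur side to begin with?

A: On the sulfur side the calculation finds a C2-S4 distance of 1.76 Å in the path's last minimum, next to a C2-S4 distance of 2.60 Å in the transition structure. The guess of 2.15 Å for C2-S4 proved 0.45 Å too short.

B: The chlorine side?

A: The optimised structures give C2-Cl3 of length 1.76 Å at the reactant end of the path, next to a C2-Cl3 distance of 1.77 Å at the saddle. The guess of 2.10 Å for C2-Cl3 proved 0.33 Å too long. The potential mimics ωB97M-V in def2-TZVPD. The energy of the saddle point was lowered by three tenths of a kcal/mol, to agree with DFT on related steps.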